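`C1CC([C:7]2(C3CCC3)[N:5]=[N:9][CH2:8][S:2]2)C1`

Two cyclobutyl groups sit on C7 and two hydrogens on C8 in the reaction as drawn: `C1CC([C:7]2(C3CCC3)[N:5]=[N:9][CH2:8][S:2]2)C1>>C1CC([C-:7](C2CCC2)[S+:2]=[CH2:8])C1.[N:5]#[N:9]`.

As drawn, from left to right, this step is a loss of dinitrogen from a 2,5-dihydro-1,3,4-thiadiazole to a reactive thiocarbonyl ylide, which goes on to a thiirane in the Barton-Kellogg olefination.

What is the molecule on the left? It is one five-membered ring that holds one sulfur, two nitrogen and two carbon atoms. N5 and N9 are the adjacent ring nitrogens, joined by a double bond. N5 is bonded to C7 and N9 to C8, and these two carbons are the ones bonded to S2.

What stands on the right? There are two separate molecules. One is dinitrogen, the pair N5 and N9 joined by a triple bond. The other is an open chain with a methylene end at C8, S2 in the middle and C7 at the far end.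

Which bonds are gone? C8-N9 breaks, and N5-C7 breaks. Both links between the nitrogen pair and the carbons are lost, and the ring is open.

Which bonds are new? No pair of atoms that is unbonded on the left is bonded on the right. C8-S2 rises to a double bond, and N9-N5 rises to a triple bond.

Where do the formal charges stand? The right-hand chain bears a positive charge on S2 and a negative charge on C7, and the left-hand ring bears none. C7 carries no hydrogen, and N5 and N9 carry no substituent on either side.

The class is one in which one molecule becomes two; both reaction energies are taken between the separate, relaxed molecules of the two sides, the reactant side's energy being taken off the product side's; the geometries, the harmonic frequencies and the energies all come from one level, B3LYP-D3(BJ)/def2-SVP in the gas phase.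

A correction of -5.2 kcal/mol leads from this step's reaction energy of 15.7 kcal/mol in electronic energy to 10.5 kcal/mol with zero-point energy.

The correction is a change in zero-point energy, the energy that every vibration keeps even at absolute zero: one molecule ends as two, so some vibrations have turned into free motion, and the product side holds less zero-point energy.

Across all classes, over 8,144 computed steps in which one molecule becomes two (none larger than 24 non-hydrogen atoms), the middle one of the corrections is -3.8 kcal/mol; four in five stay between -5.0 kcal/mol and -2.4 kcal/mol; for a step whose class is not counted, that gives: electronic reaction energy less 3.8 kcal/mol, margin 1.4 kcal/mol.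

-4.5 kcal/mol is the median correction of 31 counted steps of this one class; four in five of them lie from -5.0 kcal/mol to -4.2 kcal/mol; this step lies under that range.

The finer rule puts the reaction energy with zero-point energy of a further step of the class at its electronic reaction energy less 4.5 kcal/mol, margin 0.5 kcal/mol (how far that range reaches from its median); what the margin covers is the correction's spread, not the error of a reaction energy.

The coarser rule, worked on this step, gives 11.9 kcal/mol where the calculation has 10.5 kcal/mol: 1.4 kcal/mol apart, inside the coarser rule's margin of 1.4 kcal/mol.

By the class's rule the estimate is 15.7 kcal/mol less 4.5 kcal/mol, or 11.2 kcal/mol: a gap of 0.7 kcal/mol to the computed 10.5 kcal/mol, outside that rule's margin of 0.5 kcal/mol; of the two the class's rule lands nearer. B3LYP-D3(BJ)/def2-SVP puts this step's electronic reaction energy too high: on the same geometries ωB97M-V/def2-TZVP gives +9.5 kcal/mol.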